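What would a person think on seeing only the two drawn molecules? The forecaster thought of three events packed into a single motion. It pictured a hydrogen leaving one carbon for another, a proton passing from one oxygen to another, and a nitrogen closing onto a carbonyl carbon. The forecaster reasoned that the geometry could not suit all the changing bonds at once. It reasoned that the carbon-to-carbon hydrogen shift would be the costly part, and that it would demand a compressed approach of the two carbons. The proton shift between the oxygens was thought to be cheap by comparison. The forecaster argued that the amide carbon would have to be pyramidalised against its conjugation with its nitrogen and oxygen neighbours. It expected no acceleration from the methyl group or from the amide nitrogen. From all this the forecaster concluded that the barrier should be well above what a simple step would cost. For the geometry, it expected the hydrogen shift to stand about midway, with the new carbon-hydrogen bond still stretched, and it expected the proton shift to be further along. The forecaster inferred that the two would balance, so that the transition state should sit centrally.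

Before any number, what has to be known is who carries which atom. In the labelled reaction `C[C:12](=[O:7])[NH:5][CH2:4][OH:6].[NH:8]=[CH2:1]>>C[C:12]([OH:7])([NH:8][CH3:1])[NH:5][CH:4]=[O:6]`, partner A is `C[C:12](=[O:7])[NH:5][CH2:4][OH:6]`, which bears C4, N5, O6, O7, H6, H4 and C12, and partner B is `[CH2:1]=[NH:8]`, which bears C1 and N8. As drawn, C4-H4 breaks and C1-H4 forms. O6-H6 breaks and O7-H6 forms. C12-N8 forms as well, which ties the two molecules into `CNC(C)(O)NC=O`.

Is the located saddle point really about the hydrogen travelling between the carbons? The optimised structure has a single imaginary frequency of 802i cm-1. Within that mode, C4-H4 makes up 57% of the stretching of the several forming and breaking bonds in the imaginary mode, and C1-H4 makes up 33% of the stretching of the several forming and breaking bonds in the imaginary mode. For the proton's bonds, O7-H6 makes up 4% of the stretching of the several forming and breaking bonds in the imaginary mode.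

Where does H4 stand on its way? It starts from a C4-H4 distance of 1.11 Å at the reactant end of the path. At the saddle point the geometry shows a C4-H4 distance of 1.54 Å at the transition state and a C1-H4 distance of 1.26 Å. On that new bond to C1, the forecast of 1.40 Å for C1-H4 came out 0.14 Å too long, which counts as a hit.

And where is the proton H6? The saddle point keeps an O6-H6 distance of 1.03 Å, and on the receiving side there is an O7-H6 distance of 1.55 Å. The forecast of 1.25 Å for O7-H6 came out 0.30 Å too short.

Lengths alone do not say how much bonding has changed, and a second measure is needed. For what comes next, by bond order is meant the Wiberg bond order in the IAO basis, by charge the IAO charge, at B3LYP-D3(BJ)/def2-SVP. By this measure, C4-H4 has made 67% of its change in bond order at the transition state, and C1-H4 has made 64% of its change in bond order. For the proton, O6-H6 has made 24% of its change in bond order, and O7-H6 has made 23% of its change in bond order. The forecast that the proton shift would be further along than the hydrogen shift does not hold. For the bond that joins the partners, C12-N8 has made 34% of its change in bond order. What about the sequence along the whole path? In the calculation, along the path O6-H6 lags behind C4-H4, and along the path O6-H6 and O7-H6 change together. Across the set, the several forming and breaking bonds have made 42% of their change in bond order on average at the transition state. As to the place of the saddle point between the two ends, the blind forecast that the transition state would be central holds: the saddle point is central.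

What does it cost to bring the two molecules into this shape? An energy needs its convention stated: the level is ωB97M-V/def2-TZVP//B3LYP-D3(BJ)/def2-SVP in the gas phase and the energies are given in electronic energy, unless something else is named; a barrier is counted from the separated molecules. Bending the molecules into their saddle-point shapes requires an electronic distortion energy of partner A of 51.7 kcal/mol at B3LYP-D3(BJ)/def2-SVP in the gas phase. Its counterpart needs an electronic distortion energy of partner B of 15.9 kcal/mol at B3LYP-D3(BJ)/def2-SVP in the gas phase. Against these stands an electronic interaction energy of -34.5 kcal/mol between the two distorted partners at the transition state at B3LYP-D3(BJ)/def2-SVP in the gas phase.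

How high is the barrier, and how does the answer depend on the method used for the energy? The geometry's own method yields a 33.2 kcal/mol barrier in electronic energy above the separated molecules at B3LYP-D3(BJ)/def2-SVP in the gas phase. A single point on the same geometry returns a 45.3 kcal/mol barrier in electronic energy above the separated molecules at M06-2X/def2-TZVP//B3LYP-D3(BJ)/def2-SVP in the gas phase. The reference method of this text arrives at a 46.0 kcal/mol barrier in electronic energy above the separated molecules at ωB97M-V/def2-TZVP//B3LYP-D3(BJ)/def2-SVP in the gas phase. For this height, the blind forecast of 48.0 kcal/mol for the barrier in electronic energy above the separated molecules at ωB97M-V/def2-TZVP//B3LYP-D3(BJ)/def2-SVP in the gas phase came out 2.0 kcal/mol too high, which counts as a hit.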